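On the left of `FC(F)(F)c1cccc([N:6]=[N+:3]=[N-:1])c1.CO/[CH:9]=[CH:2]/C>>CO[C@@H:9]1[N:1]=[N:3][N:6](c2cccc(C(F)(F)F)c2)[C@H:2]1C`, N6 of the azide carries an aryl ring, and the trifluoromethyl group stands meta to that nitrogen on the ring. N1, the other end of the azide chain, carries no substituent. N3 stands between the two with a formal positive charge, and N1 holds the formal negative one. In the alkene, C9 carries the methoxy group through its oxygen and C2 carries the methyl group. Each of these two carbons also bears one hydrogen, and the two substituents are drawn trans across the double bond.

As drawn, from left to right, this step is a 1,3-dipolar cycloaddition of an azide to an alkene.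

On the right, the same atoms stand in a five-membered ring of N1, N3, N6, C2 and C9, with no formal charge on any of them. Two bonds form, N6-C2 and N1-C9. The aryl-bearing nitrogen ends up on the methyl-bearing carbon, and the unsubstituted nitrogen on the methoxy-bearing carbon. N6-N3 drops to a single bond, and C2-C9 drops to a single bond.

The saddle point and the minima on both sides were optimised at B3LYP-D3(BJ)/def2-SVP in the gas phase; at that saddle point the reacting atoms form a ring of five atoms. Every other level in this account is a single point on those geometries. How high is the barrier at the level of the geometry? How far does that number differ when the energy of these structures is taken at another level? And what reaction energy does each level assign to the step?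

The level is B3LYP-D3(BJ)/def2-SVP in the gas phase, the energies are given in electronic energy and a barrier is counted from the separated molecules, unless something else is named. With one functional and a new basis set, going from B3LYP-D3(BJ)/def2-SVP to B3LYP-D3(BJ)/def2-TZVP//B3LYP-D3(BJ)/def2-SVP, in electronic energy in the gas phase, raises the barrier, counted from the separated molecules, by 3.2 kcal/mol. With a new functional on the original basis set, going from B3LYP-D3(BJ)/def2-SVP to PBE0-D3(BJ)/def2-SVP//B3LYP-D3(BJ)/def2-SVP, in electronic energy in the gas phase, moves the barrier, counted from the separated molecules, by 0.6 kcal/mol: the two values count as about the same. With functional and basis set both replaced, going from B3LYP-D3(BJ)/def2-SVP to ωB97M-V/def2-TZVP//B3LYP-D3(BJ)/def2-SVP, in electronic energy in the gas phase, raises the barrier, counted from the separated molecules, by 6.8 kcal/mol.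

Now the barriers themselves, level by level. On the geometries optimised at B3LYP-D3(BJ)/def2-SVP, the saddle point's and those of the minima on both sides, the barrier in electronic energy above the separated molecules in the gas phase comes to 15.2 kcal/mol at B3LYP-D3(BJ)/def2-SVP, 18.4 kcal/mol at B3LYP-D3(BJ)/def2-TZVP, 15.8 kcal/mol at PBE0-D3(BJ)/def2-SVP and 22.0 kcal/mol at ωB97M-V/def2-TZVP.

Now the reaction energies, in the same order of levels. The step as drawn carries a -28.2 kcal/mol reaction energy at B3LYP-D3(BJ)/def2-SVP in the gas phase, in electronic energy, between the separate, relaxed molecules of the two sides. Next stands a -22.1 kcal/mol reaction energy at B3LYP-D3(BJ)/def2-TZVP//B3LYP-D3(BJ)/def2-SVP in the gas phase, in electronic energy, between the separate, relaxed molecules of the two sides. The third value is a -35.4 kcal/mol reaction energy at PBE0-D3(BJ)/def2-SVP//B3LYP-D3(BJ)/def2-SVP in the gas phase, in electronic energy, between the separate, relaxed molecules of the two sides. The last of the four is a -31.9 kcal/mol reaction energy at ωB97M-V/def2-TZVP//B3LYP-D3(BJ)/def2-SVP in the gas phase, in electronic energy, between the separate, relaxed molecules of the two sides.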